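Student: Which bonds have to be made and broken in `C[C@@H:1]1[CH2:9][C:4](c2cccnc2)=[N:7]1>>C/[CH:1]=[N:7]\[C:4](c1cccnc1)=[CH2:9]`, and what barrier goes with that step?

Tutor: One bond has to break, C9-C1, and no bond forms as drawn; three further bonds change their order. The step drawn here, read from left to right, is a four-electron ring opening of a 1-azetine. Let us read the left side slowly, atom by atom. The reactant holds a four-membered ring of three carbons and one nitrogen, closed in the sequence C1, C9, C4, N7 and back to C1. C1 is a saturated ring carbon joined to C9 and N7; beyond these it bears a methyl group and one hydrogen, and it is a stereocentre as drawn. C9 is a methylene group between C1 and C4, with two hydrogens and no other substituent. C4 carries the ring's double bond, the one to N7, and it also bears a pyridine ring, attached through a carbon that has one ring carbon between it and the ring nitrogen. N7 has C4 and C1 as its only neighbours and bears no hydrogen. The methyl group and the pyridine ring stand outside the bonds that change.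

Now the right side. C9-C1 breaks, and the four-membered ring opens into a chain. C9-C4 rises to a double bond, N7-C1 rises to a double bond, and C4-N7 drops to a single bond. In the product, C9 is a methylene end, C4 still bears the pyridine ring, and C1 bears its methyl group and hydrogen and is no longer a stereocentre.

Both barriers are electronic energies in the gas phase, counted from the reactant at its lowest located minimum, on geometries from B3LYP-D3(BJ)/def2-SVP. Between B3LYP/def2-SVP and B3LYP-D3(BJ)/def2-SVP this step's barrier moves by -1.0 kcal/mol: from 39.2 kcal/mol to 38.2 kcal/mol. Over 328 steps of the class, computed alike, that change has a median of -0.3 kcal/mol; its middle eight tenths run from -1.3 kcal/mol to +0.3 kcal/mol: this step lies inside that span. The class's median move, -0.3 kcal/mol, is small: what counts on a next step of this class computed alike is the allowance: the barrier at B3LYP/def2-SVP with the median added came within 1.0 kcal/mol of the barrier at B3LYP-D3(BJ)/def2-SVP in eight of ten or more of these steps. On this step itself 39.2 kcal/mol with the median added gives 38.9 kcal/mol, 0.7 kcal/mol from the 38.2 kcal/mol at B3LYP-D3(BJ)/def2-SVP: within that allowance.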